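`[F:7][C:9][F:3].CCOC(=O)C(C)(C)[C:8]#[CH:2]`

Two bonds have to be made, C9-C2 and C9-C8, and one bond, C2-C8, has to give up some of its order, in this reaction: `[F:7][C:9][F:3].CCOC(=O)C(C)(C)[C:8]#[CH:2]>>CCOC(=O)C(C)(C)[C:8]1=[CH:2][C@@:9]1([F:7])[F:3]`. As drawn, from left to right, this step is an addition of a singlet carbene to an alkyne (a cyclopropene forms).

The small partner is `[F:7][C:9][F:3]`, difluorocarbene: one carbon, C9, carrying two fluorines, F7 and F3, and no other atom. The other partner is `[CH:2]#[C:8]C(C)(C)C(=O)OCC`, a terminal alkyne whose triple bond runs between C8 and C2. C2 is the end of the chain and carries one hydrogen. C8 is the inner alkyne carbon, joined to a quaternary carbon that bears two methyl groups and the carbonyl carbon of an ethyl ester. The two ends of the alkyne are therefore different as drawn: one has a hydrogen on it, the other a carbon that carries no hydrogen. The ester group stands two bonds away from C8, and it is drawn the same on both sides of the reaction, as are the two methyl groups.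

No atom leaves in this step: both partners end up in one molecule. C9 becomes bonded to both ends of the alkyne, C9-C2 and C9-C8 form, and C2-C8 drops to a double bond. The product `CCOC(=O)C(C)(C)[C:8]1=[CH:2][C:9]1([F:7])[F:3]` has a new three-membered ring of C9, C2 and C8: C9 bears F7 and F3 along with its two ring bonds, C2 keeps its hydrogen, and C8 keeps the quaternary carbon.

Gas phase, electronic energies, barriers from the separated molecules; the geometries come from B3LYP-D3(BJ)/def2-SVP. From B3LYP-D3(BJ)/def2-SVP to B3LYP-D3(BJ)/def2-TZVP this step's barrier goes from 2.4 kcal/mol to 6.3 kcal/mol: by +3.9 kcal/mol. That move has a median of +2.9 kcal/mol in its class (46 steps computed alike) and runs from +2.2 kcal/mol to +3.5 kcal/mol in eight of ten: this step lies over the upper end of that span. In eight of ten or more of these steps the class's median, added to the barrier at B3LYP-D3(BJ)/def2-SVP, gave the barrier at B3LYP-D3(BJ)/def2-TZVP to within 0.7 kcal/mol: on a next step of the class computed alike allow for that much. For this step the sum did not come within the allowance: 5.3 kcal/mol, 1.0 kcal/mol from its barrier at B3LYP-D3(BJ)/def2-TZVP; without the median added the miss is 3.9 kcal/mol; this step is itself among the 46 steps counted.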